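The groups next to the metal open this case, which concerns a manganese hydride and an epoxy ketone: `CC1(C)CCC[C@@]2(C)[C@H](c3ccoc3)[C:7](=[O:6])[C@H]3O[C@@]312.[MnH:3]<-1<-2(<-[C-]#[O+])(<-[C-]#[O+])<-[NH:5](CC[P:4]2(C)C)CC[P:8]1(C)C>>CC1(C)CCC[C@@]2(C)[C@H](c3ccoc3)[C@H:7]([O-:6])[C@H]3O[C@@]312.[Mn+:3]<-1<-2(<-[NH:5](CC[P:4]1(C)C)CC[P:8]2(C)C)(<-[C-]#[O+])<-[C-]#[O+]`. The ligands on Mn3 at the start include two carbon monoxide ligands and an amine pincer with two dimethylphosphino arms. The partner carries its ketone at C7 in a five-membered ring, between a furan-bearing carbon and a carbon of a three-membered epoxide, and that ring is fused to a six-membered ring with a gem-dimethyl group. At the start the two drawn molecules lie together as one complex. The drawing shows a hydride transfer from manganese to a carbonyl carbon, which gives an ion pair. As drawn, C7-H3 forms while Mn3-H3 breaks. H5 stays on N5, and at the end it holds O6 in an ion pair, and its own move was not followed. Both energies and geometries are those of OrbMol v2, which is a neural network potential. The complex was treated as a singlet at all three points.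

The forecaster had the structures, the type of step, the method and a remark on the start, but no number. The forecaster judged that the two carbon monoxide ligands drew electron density from manganese, while the small phosphino arms and the amine were strong donors, and it reasoned that H3 was fairly reactive. It judged the ketone at C7 activated by the neighbouring epoxide oxygen, yet it expected some steric cost from the ring framework and the furan-bearing carbon, limited by the compact phosphine arms. The forecaster placed the main penalty in charge separation in the gas phase, as a neutral pair became a cation and an alkoxide. It reasoned that H5 offset much of this by holding O6 through a strong hydrogen bond as charge built, while the tight ion pair kept its electrostatic attraction. It also judged the open site on the metal costly until contact with O6 compensated. From these terms it expected a moderately uphill step and a barrier suited to a hydrogen-bond-assisted transfer. It further reasoned that an uphill step placed the saddle point somewhat late, with C7-H3 still well longer than a finished bond.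

The calculated geometry comes first. Mn3-H3 stands at 1.73 Å in the transition structure, and C7-H3 is 1.66 Å at the transition state. For Mn3-H3 at the saddle point the forecast stood at 1.72 Å, 0.01 Å too short, and on C7-H3 at the saddle point the forecaster offered 1.60 Å, which is 0.06 Å too short. O6···H5 is 1.80 Å at the transition state, and N5-H5 comes to 1.03 Å in the transition state. Mn3-N5 measures 2.14 Å at the saddle point, and the angle Mn3-H3-C7 is 153° in the transition structure. No bond lengths are given for the start and the end, as too few were checked.

The energies come next. OrbMol v2 imitates ωB97M-V/def2-TZVPD; a small network trained at this level on similar steps corrected its electronic energies. Zero-point energy is not part of the electronic energies, and a hydrogen moves in this step. Values are gas-phase electronic energy, counted from the starting minimum. The computation gives a barrier of 7.1 kcal/mol. The start is one located arrangement of the partners, in one conformer, which need not be the lowest. On the barrier the forecaster gave 16.0 kcal/mol, which is 8.9 kcal/mol too high. Counted from the start, the final form is 1.4 kcal/mol higher. The guess for the end minus the start, 10.0 kcal/mol, proved 8.6 kcal/mol too high. It is not drawn, but at the end H3 is still held by Mn3 as well.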